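`C/[CH:9]=[CH:6]/[CH-:5][N+:7](c1ccc(C#N)cc1)=[CH2:2]>>C[C@H:9]1[CH2:2][N:7](c2ccc(C#N)cc2)[CH:5]=[CH:6]1`

`C/[CH:9]=[CH:6]/[CH-:5][N+:7](c1c(F)c(F)c(F)c(F)c1F)=[CH2:2]>>C[C@@H:9]1[CH2:2][N:7](c2c(F)c(F)c(F)c(F)c2F)[CH:5]=[CH:6]1`

One class holds both reactions shown: taken from left to right as drawn, either one is a 1,5-electrocyclisation of a C-vinyl azomethine ylide.

The 4-cyanophenyl member and the pentafluorophenyl member share the same reacting atoms, C2, N7, C5, C6 and C9, and each carries a methyl group on C9. On the left-hand side of each reaction stands an open chain. C2 is a methylene end, double-bonded to N7, and N7 carries a formal plus charge. C5 carries a formal minus charge, and C6 and C9 are joined by a double bond. On the right-hand side of each stands a neutral ring compound. The ring has five members, one of them nitrogen.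

The new bond is C2-C9, and it closes the ring. C5-C6 rises to a double bond. N7-C2 drops to a single bond, and C6-C9 drops to a single bond. The formal charges on N7 and C5 are gone on the right-hand side.

The one group that changes is the aryl ring on N7. In the 4-cyanophenyl member, this is a benzene ring with a cyano group on the carbon opposite the one bound to N7. In the pentafluorophenyl member, it is a benzene ring with a fluorine on each of the other five carbons. On both sides of each reaction, the group sits directly on N7, an atom whose bond to C2 changes. On the right-hand side, N7 is a ring atom, and the cyano group and the fluorines stand further off.

The structures of reactants and products were optimised once, at B3LYP-D3(BJ)/def2-SVP, and both levels use them; right-hand side less left-hand side, taken between the reactant and the product, each at its lowest located minimum: that is either member's reaction energy; two reaction energies within 1.0 kcal/mol of each other are too close to call; otherwise the more negative one is named as the lower; neither the kind of energy nor the medium changes: each number is an electronic reaction energy in the gas phase.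

At M06-2X/def2-TZVP the 4-cyanophenyl member shows a reaction energy of -48.9 kcal/mol, the pentafluorophenyl member one of -48.3 kcal/mol; with a difference of 0.6 kcal/mol no lower member is named.

The 4-cyanophenyl member has a reaction energy of -51.9 kcal/mol at ωB97M-V/def2-TZVP, the pentafluorophenyl member one of -50.5 kcal/mol: the 4-cyanophenyl member is lower in reaction energy by 1.4 kcal/mol.

Subtracting the 4-cyanophenyl member's reaction energy from the pentafluorophenyl member's gives the energy of a formal exchange: the pentafluorophenyl member's reaction forwards, the 4-cyanophenyl member's backwards.

As the level changes, the 4-cyanophenyl member's reaction energy shifts by -3.0 kcal/mol, the pentafluorophenyl member's by -2.2 kcal/mol; the difference between the two changes by 0.8 kcal/mol, from +0.6 kcal/mol to +1.4 kcal/mol.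

From 112 reactions of this class 154 pairs were formed and counted: 0.3 kcal/mol is the median size of a difference's change, 3.7 kcal/mol that of a reaction energy's shift; in eight pairs out of ten the change is 0.7 kcal/mol or less; for the 125 pairs that can be ranked at M06-2X/def2-TZVP, the ranking at ωB97M-V/def2-TZVP is the same in 117, reversed in none and too close to call in 8; this pair was itself counted for the class.

For a pair of the class that was not counted, the difference at M06-2X/def2-TZVP serves as the estimate at ωB97M-V/def2-TZVP, to within 0.7 kcal/mol eight times out of ten; of the 125 ranked pairs the ranking survives in 117; single reaction energies are shifted at least twice as much, 3.7 kcal/mol against 0.3 kcal/mol in the median; whether either level is right in itself, these counts do not say.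

In this pair the difference changes by 0.8 kcal/mol, outside the rule's 0.7 kcal/mol; and a ranking is possible at ωB97M-V/def2-TZVP (the 4-cyanophenyl member lower) but not at M06-2X/def2-TZVP.

How often such an estimate holds was counted on some computed cases of the class; for further cases it may hold less often.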